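The reactant `[CH3:5][C@H:1]1CC=C[C@H:8]1[OH:6]` is a five-membered carbon ring with one ring double bond. C8 carries the hydroxyl group, O6 with its hydrogen H6, and sits next to that double bond. Its ring neighbour C1 carries the methyl group, C5 with its hydrogen H5. The two substituents stand on adjacent ring carbons.

Which bonds must change to reach `[CH2:5]=[CH:1]C/C=C\[CH:8]=[O:6]` and `[H][H]`? The ring opens where C1-C8 breaks. O6-H6 breaks and C5-H5 breaks, and the two freed hydrogens join as H5-H6 forms. C8-O6 rises to a double bond, which gives the aldehyde end. C5-C1 rises to a double bond, which gives the vinyl end. With labels the step is `C1=C[C@@H:8]([OH:6])[C@@H:1]([CH3:5])C1>>C(=C/[CH:8]=[O:6])/C[CH:1]=[CH2:5].[H][H]`.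

What shape does the saddle point take? The reacting atoms C1, C5, H5, H6, O6 and C8 form a ring of six atoms there. The saddle point and the minima on both sides of it were optimised at B3LYP-D3(BJ)/def2-SVP, and each further level is a single point on those structures.

How high is the barrier, and how does its value move from one level to another? A convention comes before any energy: barriers are counted from the minimum at the reactant end of the path; unless something else is named they are given in electronic energy, in the gas phase, at B3LYP-D3(BJ)/def2-SVP.

For the climb to the saddle point, with the saddle point and the minima on both sides kept as optimised at B3LYP-D3(BJ)/def2-SVP, the barrier in electronic energy above the minimum at the reactant end of the path in the gas phase comes to 85.3 kcal/mol at M06-2X/def2-TZVP, 86.2 kcal/mol at ωB97M-V/def2-TZVP and 75.9 kcal/mol at B3LYP-D3(BJ)/def2-SVP.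

What does the step cost between its two ends? At the geometry's own level the calculation gives a reaction energy of 41.0 kcal/mol in electronic energy between the minima at the two ends of the path at B3LYP-D3(BJ)/def2-SVP in the gas phase. The next functional yields a reaction energy of 45.7 kcal/mol in electronic energy between the minima at the two ends of the path at M06-2X/def2-TZVP//B3LYP-D3(BJ)/def2-SVP in the gas phase. The remaining one yields a reaction energy of 46.4 kcal/mol in electronic energy between the minima at the two ends of the path at ωB97M-V/def2-TZVP//B3LYP-D3(BJ)/def2-SVP in the gas phase.

What are the shifts of the barrier against the geometry's own level? According to the calculation, going from B3LYP-D3(BJ)/def2-SVP to M06-2X/def2-TZVP//B3LYP-D3(BJ)/def2-SVP, in electronic energy in the gas phase, raises the barrier, counted from the minimum at the reactant end of the path, by 9.3 kcal/mol. Likewise, going from B3LYP-D3(BJ)/def2-SVP to ωB97M-V/def2-TZVP//B3LYP-D3(BJ)/def2-SVP, in electronic energy in the gas phase, raises the barrier, counted from the minimum at the reactant end of the path, by 10.3 kcal/mol.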